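`CO[Si](OC)(OC)[C@:4]12[C@@H](C#N)C[C@H:5]([N:3]=[N:7]1)[N:9]=[N:6]2`

We have a bridged bicycle on the board, so let us start with its two bridgeheads. C4 carries the trimethoxysilyl group, its neighbour in the two-carbon bridge carries the cyano group, and C5 carries one hydrogen. Two more bridges span C4 and C5: the azo bridge N3-N7 and the azo bridge N6-N9. Here is the step as drawn: `CO[Si](OC)(OC)[C@:4]12[C@@H](C#N)C[C@H:5]([N:3]=[N:7]1)[N:9]=[N:6]2>>CO[Si](OC)(OC)[C:4]1=[N:7][N:3]=[CH:5]C[C@@H]1C#N.[N:9]#[N:6]`. As drawn, from left to right, this step is a retro-Diels-Alder loss of dinitrogen from the bridged adduct of an azine and an alkene or allene.

Reading across the arrow, we see that C4-N6 and N9-C5 break, and the N6-N9 bridge leaves as dinitrogen. In the same step C4-N7 and C5-N3 rise to double bonds, N3-N7 drops to a single bond and N6-N9 rises to a triple bond. The ring left behind in the product has six atoms.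

What should we make of this from the drawing alone? The forecaster pictured two azo groups locked in a bicyclic cage. From the structures one would expect this bridge to leave readily. The forecaster reasoned that the dinitrogen triple bond and a planar conjugated ring in the product would reward the step heavily, but was mistaken about that ring, whose saturated carbons pucker it and interrupt the conjugation.

Before any energy goes on the board, we fix the convention: unless something else is named, an energy here is an electronic energy at ωB97M-V/def2-TZVP on geometries from B3LYP-D3(BJ)/def2-SVP in the gas phase and a barrier is counted from the reactant at its lowest located minimum. The climb to the saddle point comes out as a barrier of 11.4 kcal/mol at ωB97M-V/def2-TZVP//B3LYP-D3(BJ)/def2-SVP in the gas phase, in electronic energy, above the reactant at its lowest located minimum. The blind forecast of 14.0 kcal/mol for the barrier in electronic energy above the reactant at its lowest located minimum at ωB97M-V/def2-TZVP//B3LYP-D3(BJ)/def2-SVP in the gas phase turned out 2.6 kcal/mol too high.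

We now walk through the kinds of energy for this one saddle point, starting from that bare electronic value. The zero-point correction leaves us with a barrier of 9.6 kcal/mol at ωB97M-V/def2-TZVP//B3LYP-D3(BJ)/def2-SVP in the gas phase, in electronic energy with zero-point energy, above the reactant at its lowest located minimum. Next comes a barrier of 9.9 kcal/mol at ωB97M-V/def2-TZVP//B3LYP-D3(BJ)/def2-SVP in the gas phase, in enthalpy, above the reactant at its lowest located minimum. The harmonic treatment of the vibrations then gives a barrier of 9.2 kcal/mol at ωB97M-V/def2-TZVP//B3LYP-D3(BJ)/def2-SVP in the gas phase, in free energy (harmonic, 1 atm), above the reactant at its lowest located minimum. Changing the standard state, we write a barrier of 9.2 kcal/mol at ωB97M-V/def2-TZVP//B3LYP-D3(BJ)/def2-SVP in the gas phase, in free energy (harmonic, 1 M), above the reactant at its lowest located minimum.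

The treatment of low modes after Grimme gives each vibration an entropy between that of a harmonic oscillator and that of a free rotor, the softer the vibration the closer to the rotor, while zero-point energy and enthalpy stay harmonic. With that treatment we reach a barrier of 9.4 kcal/mol at ωB97M-V/def2-TZVP//B3LYP-D3(BJ)/def2-SVP in the gas phase, in free energy (low modes after Grimme, 1 atm), above the reactant at its lowest located minimum. The other standard state brings us to a barrier of 9.4 kcal/mol at ωB97M-V/def2-TZVP//B3LYP-D3(BJ)/def2-SVP in the gas phase, in free energy (low modes after Grimme, 1 M), above the reactant at its lowest located minimum.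

And from where do we count? A second starting point gives a barrier of 11.4 kcal/mol at ωB97M-V/def2-TZVP//B3LYP-D3(BJ)/def2-SVP in the gas phase, in electronic energy, above the minimum at the reactant end of the path.

Now let us see where the step leads. The path ends with a reaction energy of -40.9 kcal/mol at ωB97M-V/def2-TZVP//B3LYP-D3(BJ)/def2-SVP in the gas phase, in electronic energy, between the minima at the two ends of the path. We also write a reaction energy of -38.6 kcal/mol at B3LYP-D3(BJ)/def2-SVP in the gas phase, in electronic energy, between the minima at the two ends of the path. We then note a reaction energy of -39.1 kcal/mol at ωB97M-V/def2-TZVP//B3LYP-D3(BJ)/def2-SVP in the gas phase, in electronic energy, between the separate, relaxed molecules of the two sides. The blind forecast of -48.0 kcal/mol for the reaction energy in electronic energy between the separate, relaxed molecules of the two sides at ωB97M-V/def2-TZVP//B3LYP-D3(BJ)/def2-SVP in the gas phase turned out 8.9 kcal/mol too low.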